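`[CH:4]#[N+:7][S-:8].FC(F)(F)[N:9]=[CH2:3]>>FC(F)(F)[N:9]1[CH:4]=[N:7][S:8][CH2:3]1`

`FC(F)(F)[C:4]#[N+:7][S-:8].FC(F)(F)[N:9]=[CH2:3]>>FC(F)(F)[C:4]1=[N:7][S:8][CH2:3][N:9]1C(F)(F)F`

The two reactions shown share their class: either one, taken from left to right as drawn, is a 1,3-dipolar cycloaddition of a nitrile sulfide to an imine.

Both the hydrogen member and the trifluoromethyl member have the same imine on the left-hand side: its N9 carries a trifluoromethyl group and is double-bonded to the methylene carbon C3. The other molecule on the left-hand side of each member is a nitrile sulfide, a chain of C4, N7 and S8 with a triple bond C4-N7, a formal positive charge on N7 and a formal negative charge on S8. The right-hand side of each member is one neutral molecule that holds a five-membered ring. Its ring atoms are N9, C4, N7, S8 and C3 in that order, with C3 bonded back to N9. Two bonds are new on the right-hand side: C4-N9 forms, and S8-C3 forms. None of the bonds on the left-hand side is gone entirely: C4-N7 drops to a double bond, N9-C3 drops to a single bond, and the formal charges on N7 and S8 are absent. The one changed group sits on C4: the hydrogen member has a hydrogen atom there, the trifluoromethyl member a trifluoromethyl group. On both sides this group stands directly on an atom whose bonds change: on the left-hand side on the chain-end carbon bonded to N7, on the right-hand side on the ring carbon between N7 and N9.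

What is compared throughout is the electronic reaction energy at B3LYP-D3(BJ)/def2-SVP; which member has the lower, that is the more negative, reaction energy is said only for differences above 1.0 kcal/mol; the four numbers rest on the structures optimised in the gas phase; a reaction energy is, for both members, the difference between the separate, relaxed molecules of the two sides, left-hand side subtracted from right-hand side. The reaction energies in the gas phase are -45.9 kcal/mol (the hydrogen member) and -46.0 kcal/mol (the trifluoromethyl member): too close to call, the difference being 0.1 kcal/mol. In a conductor-like polarizable continuum model of toluene the hydrogen member shows a reaction energy of -44.0 kcal/mol, the trifluoromethyl member one of -45.5 kcal/mol: a difference of 1.5 kcal/mol, and the trifluoromethyl member lies lower. Subtracting the hydrogen member's reaction energy from the trifluoromethyl member's gives the energy of a formal exchange: the trifluoromethyl member's reaction forwards, the hydrogen member's backwards. Putting the conductor-like model of toluene in place of the gas phase shifts the hydrogen member's reaction energy by +1.9 kcal/mol and the trifluoromethyl member's by +0.5 kcal/mol; with its sign, the difference is -0.1 kcal/mol before and -1.5 kcal/mol after the change, 1.4 kcal/mol apart. From 56 reactions of this class 67 pairs were formed and counted: this change of medium shifts a reaction energy by 1.3 kcal/mol and the difference within a pair by 0.9 kcal/mol, median sizes; in eight pairs out of ten the difference changes by at most 1.2 kcal/mol; a lower member is named in the gas phase in 51 pairs; in the conductor-like model of toluene that member stays lower in 50, gives way in none, and the call is too close in 1; the pairs counted for the class include this pair. In the case of one more pair from this class, take the difference in the conductor-like model of toluene to be its value in the gas phase: within 1.2 kcal/mol of that value eight times out of ten; the lower member stays the lower in 50 of 51 pairs that can be ranked; one reaction energy alone shifts by 1.3 kcal/mol in the median, more than the 0.9 kcal/mol of a difference but short of double; whether the continuum model is right in itself, these counts do not say. In this pair the difference changes by 1.4 kcal/mol, outside the rule's 1.2 kcal/mol; no ranking can be given in the gas phase; in the conductor-like model of toluene the trifluoromethyl member is the lower.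

How often such an estimate holds was counted on some computed cases of the class; for further cases it may hold less often.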